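Which bonds have to be made and broken in `C[C:4]([N:3]=[C:8](N)N)=[C:7](C)C>>C[C:4]1=[N:3][C:8](N)(N)[C:7]1(C)C`? One new bond forms, C8-C7. C4-C7 drops to a single bond, C8-N3 drops to a single bond, and C4-N3 rises to a double bond. Now read the two ends. On the left, C4 carries a methyl group and is doubly bonded to C7, which carries two methyl groups; N3 links C4 to C8, and C8 carries two amino groups. On the right, C7 is bonded to both C4 and C8, so a four-membered ring closes, made up of C4, N3, C8 and C7. At the saddle point, you find the reacting atoms in a ring of four atoms.

The saddle point and the minima on both sides were optimised at B3LYP-D3(BJ)/def2-SVP, and every other level you meet below is a single point on those geometries. So what do you have to ask? How high is the barrier at each level, what reaction energy comes with it, and how far does each barrier differ from the one at the geometry's own level?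

What follows is electronic energy at B3LYP-D3(BJ)/def2-SVP in the gas phase wherever nothing else is named, with each barrier counted from the minimum at the reactant end of the path. For the climb from the open chain to the ring, the calculation gives a barrier in electronic energy above the minimum at the reactant end of the path at B3LYP-D3(BJ)/def2-SVP in the gas phase that comes to 48.2 kcal/mol. The path closes with a 21.0 kcal/mol reaction energy in electronic energy between the minima at the two ends of the path at B3LYP-D3(BJ)/def2-SVP in the gas phase.

Now change the level and leave the structures alone. Which level comes next? Take B3LYP/def2-SVP, which has the same basis set as the geometry's own level. The single point on the saddle point gives a barrier in electronic energy above the minimum at the reactant end of the path at B3LYP/def2-SVP//B3LYP-D3(BJ)/def2-SVP in the gas phase that comes to 48.9 kcal/mol. For the two ends of the path you get a 21.7 kcal/mol reaction energy in electronic energy between the minima at the two ends of the path at B3LYP/def2-SVP//B3LYP-D3(BJ)/def2-SVP in the gas phase. How does that barrier stand against the one you started from? Going from B3LYP-D3(BJ)/def2-SVP to B3LYP/def2-SVP//B3LYP-D3(BJ)/def2-SVP, in electronic energy in the gas phase, moves the barrier, counted from the minimum at the reactant end of the path, by 0.7 kcal/mol, which counts as about the same.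

Two levels remain, and both have another basis set. Take M06-2X/def2-TZVP now. On the same structures you get a barrier in electronic energy above the minimum at the reactant end of the path at M06-2X/def2-TZVP//B3LYP-D3(BJ)/def2-SVP in the gas phase that comes to 50.1 kcal/mol. The two ends then stand at a 17.9 kcal/mol reaction energy in electronic energy between the minima at the two ends of the path at M06-2X/def2-TZVP//B3LYP-D3(BJ)/def2-SVP in the gas phase. And the shift? Going from B3LYP-D3(BJ)/def2-SVP to M06-2X/def2-TZVP//B3LYP-D3(BJ)/def2-SVP, in electronic energy in the gas phase, raises the barrier, counted from the minimum at the reactant end of the path, by 2.0 kcal/mol.

One level remains. Its single point comes out as a barrier in electronic energy above the minimum at the reactant end of the path at ωB97M-V/def2-TZVP//B3LYP-D3(BJ)/def2-SVP in the gas phase that comes to 48.1 kcal/mol. Between the ends of the path stands a 15.0 kcal/mol reaction energy in electronic energy between the minima at the two ends of the path at ωB97M-V/def2-TZVP//B3LYP-D3(BJ)/def2-SVP in the gas phase. What is the shift this time? Going from B3LYP-D3(BJ)/def2-SVP to ωB97M-V/def2-TZVP//B3LYP-D3(BJ)/def2-SVP, in electronic energy in the gas phase, moves the barrier, counted from the minimum at the reactant end of the path, by 0.1 kcal/mol, which counts as about the same.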